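Take the reaction as drawn for the 3-cyanophenyl member: `CO[B:2](OC)[CH2:9][C:3](c1cccc(C#N)c1)=[O:6]>>CO[B:2](OC)[O:6][C:3](c1cccc(C#N)c1)=[CH2:9]`. B2 carries two methoxy groups and is joined to the methylene carbon C9. C9 is joined to the carbonyl carbon C3, and C3 holds O6 by a double bond. The tert-butyl member, `CO[B:2]([CH2:9][C:3](=[O:6])C(C)(C)C)OC`, has the same chain, and the one difference is the group on C3.

Which bonds change? B2-O6 forms and B2-C9 breaks, and boron moves from carbon to oxygen. C9-C3 rises to a double bond, and C3-O6 drops to a single bond. The varied group sits directly on C3. C3 keeps its three neighbours, and its bonds to C9 and O6 are the two that change order. B2, where one bond forms and one breaks, stands two bonds away from C3.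

What does exchanging this group do to the barrier? Does the exchange reach the bonds at B2? Does it reach the end of the step? The barrier comes first. The level is ωB97M-V/def2-TZVP//B3LYP-D3(BJ)/def2-SVP in the gas phase and the energies are given in electronic energy, unless something else is named; a barrier is counted from the minimum at the reactant end of the path. In the calculation, from the 3-cyanophenyl member to the tert-butyl member the barrier in electronic energy above the minimum at the reactant end of the path at ωB97M-V/def2-TZVP//B3LYP-D3(BJ)/def2-SVP in the gas phase goes down by 2.1 kcal/mol, from 27.7 kcal/mol to 25.6 kcal/mol.

Now the two transition states, and where each stands on its path. Charges are IAO charges and bond orders are Wiberg bond orders in the IAO basis, at B3LYP-D3(BJ)/def2-SVP. Along the path, the transition state is central in both members.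

What of the forming bond B2-O6, the breaking bond B2-C9, and the charges on the atoms at their ends? Set side by side, the two members are about the same in the B2-O6 distance, the B2-C9 distance, the charge on B2, the charge on C9 and the charge on O6, all at the transition state.

Where does the step end? Each product has O6 bound to B2 and a methylene end on C3: `C=C(OB(OC)OC)c1cccc(C#N)c1` and `C=C(OB(OC)OC)C(C)(C)C`. For these two ends of the path, the reaction energy in electronic energy between the minima at the two ends of the path at ωB97M-V/def2-TZVP//B3LYP-D3(BJ)/def2-SVP in the gas phase for the tert-butyl member, -10.8 kcal/mol, is lower than that for the 3-cyanophenyl member, -8.8 kcal/mol.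

What barriers come from the method used for the geometries? The 3-cyanophenyl member has a barrier for the 3-cyanophenyl member of 30.0 kcal/mol in electronic energy above the minimum at the reactant end of the path at B3LYP-D3(BJ)/def2-SVP in the gas phase. The tert-butyl member shows a barrier for the tert-butyl member of 28.3 kcal/mol in electronic energy above the minimum at the reactant end of the path at B3LYP-D3(BJ)/def2-SVP in the gas phase.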